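`N#C[c:1]1[cH:5][cH:3]o[cH:4]1.C[C:8](c1ncco1)=[S:9]>>C[C@:8]1(c2ncco2)[C@H:3]2O[C@H:4]([C:1](C#N)=[CH:5]2)[S:9]1`

`Br[c:1]1[cH:5][cH:3]o[cH:4]1.C[C:8](c1ncco1)=[S:9]>>C[C@@:8]1(c2ncco2)[C@@H:3]2O[C@@H:4]([C:1](Br)=[CH:5]2)[S:9]1`

As drawn, from left to right, either reaction is a hetero-Diels-Alder reaction of a diene with a thiocarbonyl compound.

Same in both: the thiocarbonyl partner, a thioketone with S9 doubly bonded to C8. C8 also carries a methyl group and an oxazole ring, attached through the ring carbon between that ring's oxygen and nitrogen. The other partner is a furan with one substituent in each case. Going round its ring: C1, C5, C3, the ring oxygen, C4, back to C1. C3 and C4 are the two carbons bonded to the ring oxygen, and they are the ends of the diene.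

Two bonds form, C3-C8 and C4-S9, for both members. No bond is drawn as breaking. C8-S9 drops to a single bond, as do C3-C5 and C1-C4, and C5-C1 rises to a double bond.

The one change sits on C1: a cyano group in the cyano member, a bromine atom in the bromo member. C1 forms no new bond itself. It is bonded directly to C4, one of the two carbons that do, and lies two bonds from C3 by way of C5. The group stays on C1 and ends up on the double bond of the product.

Each product is a bridged bicycle with C3 and C4 as bridgeheads. Three bridges link them: the ring oxygen, the pair C5 and C1, and the pair C8 and S9. C8 now carries the methyl group, the oxazole ring, S9 and C3.

One set of geometries, from the gas phase, serves both media; the barriers are given in electronic energy, all of them at B3LYP-D3(BJ)/def2-SVP; no lower barrier is named where the two lie within 1.0 kcal/mol; for either member a barrier is the height above the separated molecules.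

The cyano member comes to a barrier of 10.1 kcal/mol in the gas phase, the bromo member to one of 8.2 kcal/mol: the two lie 1.9 kcal/mol apart, and the bromo member has the lower barrier.

The cyano member's barrier stands at 10.6 kcal/mol and the bromo member's at 8.0 kcal/mol in a conductor-like polarizable continuum model of acetonitrile, a gap of 2.6 kcal/mol with the bromo member as the lower.

Between the gas phase and the conductor-like model of acetonitrile the two barriers move by +0.5 kcal/mol (the cyano member) and -0.2 kcal/mol (the bromo member); the gap between the two, counted as the bromo member's barrier less the cyano member's, changes from -1.9 kcal/mol to -2.6 kcal/mol, by 0.7 kcal/mol.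

Across 80 counted pairs of 107 reactions in this class, barriers move by 0.8 kcal/mol in the median, gaps by 0.4 kcal/mol, each taken without its sign; in eight of ten pairs the gap moves by 0.7 kcal/mol at most; 57 of the pairs have a gap that is called in the gas phase: in the conductor-like model of acetonitrile the order is kept in 55 of these, turned round in none and too close to call in 2; the class's count takes in this pair too.

With a further pair of the class in view, the gap in the conductor-like model of acetonitrile is usually found within 0.7 kcal/mol of the gap in the gas phase; the barriers themselves move at least twice as far: 0.8 kcal/mol in the median against 0.4 kcal/mol; these numbers are on the change of medium alone, not on how true the continuum model is.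

Here the gap moves by 0.7 kcal/mol, which is within the allowance of 0.7 kcal/mol; the bromo member has the lower barrier in the gas phase and in the conductor-like model of acetonitrile alike: the order holds.

How often such an estimate holds was counted on some computed cases of the class; for further cases it may hold less often.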